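Start at the reactant end of the path, where no bond has begun to change and the whole system is one neutral molecule: a five-membered ring joined through a single bond to a benzene ring. The reaction as drawn is `C[n:7]1[n:1][c:2](-c2ccc(C#N)cc2)[o:4][c:6]1=O>>C[N-:7][N+:1]#[C:2]c1ccc(C#N)cc1.O=[C:6]=[O:4]`. As drawn, from left to right, this step is a loss of carbon dioxide from a 1,3,4-oxadiazol-2(3H)-one to a nitrile imine.

The reactant, `C[n:7]1[n:1][c:2](-c2ccc(C#N)cc2)[o:4][c:6]1=O`, has its ring atoms in the sequence N7, N1, C2, O4, C6, and C6 closes back onto N7. The labels cover this ring and nothing else. N7 carries a methyl group. N1 carries no substituent, and neither does O4. C2 carries the benzene ring, and that ring bears a cyano group at the position opposite its link to C2. C6 carries an exocyclic carbonyl oxygen, the one oxygen of the step without a label, and its ring neighbours are N7 and O4. No atom of the ring bears a formal charge as drawn.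

Two ring bonds must go: C2-O4 breaks, and N7-C6 breaks. These two bonds share no atom. Their loss cuts the ring into two fragments, one holding O4 and C6, the other holding N7, N1 and C2. No bond forms between atoms that were apart in the reactant.

The smaller fragment leaves as `O=[C:6]=[O:4]`. In it C6-O4, drawn as a single bond in the ring, rises to a double bond, and C6 ends with two equivalent double bonds to oxygen as drawn.

The larger fragment opens into the chain `C[N-:7][N+:1]#[C:2]c1ccc(C#N)cc1`, the nitrile imine. There C2-N1, drawn as a double bond in the ring, rises to a triple bond. N7 and N1 stay joined. The methyl group stays on N7 and the benzene ring with its cyano group stays on C2, at the two ends of the chain. As drawn, N7 now bears a formal negative charge and N1 a formal positive charge, and the chain as a whole is neutral.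

At B3LYP-D3(BJ)/def2-SVP in the gas phase: electronic energies, counted from the minimum at the reactant end of the path; a bond's progress is the share made of its change in Wiberg bond order between the path's two ends. This step's barrier is 55.7 kcal/mol and its reaction energy +42.6 kcal/mol. The saddle point has C2-O4 at 2.45 Å (bond order 0.12) and N7-C6 at 1.68 Å (bond order 0.59). 69%: so far, on the mean, the two breaking bonds have come at the saddle point; over 44 steps of the class, computed alike, the median is 70%, and the middle eight tenths run from 68% to 70%: this step lies at the lower edge of that span, within a point of its end. These steps split at their median reaction energy, +37.1 kcal/mol: the less uphill half has its saddle points at a median of 70%, the other half at 70%: within a point of each other: in this class the two halves do not part; this step is of the more uphill half. Beside two other classes computed alike, from the most downhill on, each with its median reaction energy and the median of how far the bonds have come at its saddle points: an oxidation of a sulfide or thiophene at sulfur by a peracid, 74 steps: -41.7 kcal/mol, 26%; a Claisen-type [3,3]-sigmatropic rearrangement of an allyl vinyl or allyl aryl ether, sulfide or amine, 2,118 steps: -16.3 kcal/mol, 44%; this step's class, 44 steps: +37.1 kcal/mol, 70%. Of every 100 steps of this step's class 98 have the bond in C2-O4's place further along at the saddle point, 0 the one in N7-C6's place, and in 2 the two are level or no call can be made; in this step C2-O4 is the further along. On a next step of this step's class allow for 2 points to either side of the class's median: eight of ten or more of its steps lie within that. At the more reliable ωB97M-V/def2-TZVP the median reaction energy for the oxidation of a sulfide or thiophene at sulfur by a peracid would be about -52 kcal/mol in place of -41.7 kcal/mol.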